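Two alkynes meet the same nitrile oxide, `[O-][N+]#Cc1cccc(F)c1`. In the bromo member the partner is `CC#CBr`, and the reaction is drawn as `Fc1cccc([C:7]#[N+:2][O-:8])c1.C[C:1]#[C:9]Br>>C[c:1]1[c:7](-c2cccc(F)c2)[n:2][o:8][c:9]1Br`. In the methoxy member the partner is `CC#COC`, and the reaction is drawn as `Fc1cccc([C:7]#[N+:2][O-:8])c1.CO[C:9]#[C:1]C>>CO[c:9]1[o:8][n:2][c:7](-c2cccc(F)c2)[c:1]1C`. C7 carries the fluorophenyl ring and C1 carries a methyl group in both. The one group that varies sits directly on C9, an atom that gains a bond: a bromine atom in one member, the oxygen of a methoxy group in the other. Two bonds form, C7-C1 and O8-C9, and a ring of five atoms closes.

What should this swap do to the step? The forecaster reasoned that a methoxy group on the alkyne would push electron density onto C1 and leave C9 poor in it. It argued that this polarization would suit a dipole with an electrophilic carbon and a nucleophilic oxygen. Bromine was thought to be a much weaker donor that would leave its alkyne only mildly polarized. The forecaster concluded that the methoxy member would have the lower barrier, and it guessed a size for the gap.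

The level is ωB97M-V/def2-TZVP//B3LYP-D3(BJ)/def2-SVP in the gas phase, the energies are given in electronic energy and a barrier is counted from the separated molecules, unless something else is named. On the direction of the effect, the blind forecast that the methoxy member would have the lower barrier holds: the barrier in electronic energy above the separated molecules at ωB97M-V/def2-TZVP//B3LYP-D3(BJ)/def2-SVP in the gas phase for the methoxy member, 15.3 kcal/mol, is lower than that for the bromo member, 17.9 kcal/mol. The blind forecast of 3.0 kcal/mol for the gap by which the methoxy member would lie below the other, both barriers taken in electronic energy above the separated molecules at ωB97M-V/def2-TZVP//B3LYP-D3(BJ)/def2-SVP in the gas phase, came out 0.4 kcal/mol too large, which counts as a hit. In the calculation, the barrier in electronic energy above the separated molecules at ωB97M-V/def2-TZVP//B3LYP-D3(BJ)/def2-SVP in the gas phase of the methoxy member lies 2.6 kcal/mol below that of the bromo member. And where does each step end? The reaction energy in electronic energy between the separate, relaxed molecules of the two sides at ωB97M-V/def2-TZVP//B3LYP-D3(BJ)/def2-SVP in the gas phase for the methoxy member, -93.5 kcal/mol, is lower than that for the bromo member, -85.3 kcal/mol.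

Next come the two transition states. By bond order is meant the Wiberg bond order in the IAO basis, by charge the IAO charge, at B3LYP-D3(BJ)/def2-SVP. How far along the path do they stand? The transition state is early in both members.

Which distances do the optimised structures show? At C9, which carries the varied group, O8-C9 at the transition state of the bromo member, 2.30 Å, is shorter than that bond at the transition state of the methoxy member, 2.50 Å. At the methyl-bearing end of the alkyne, C7-C1 at the transition state of the bromo member, 2.27 Å, is longer than that bond at the transition state of the methoxy member, 2.23 Å. At the transition state of the bromo member, C7-C1 and O8-C9 are about equally far along.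

How is the charge spread over the reacting atoms? Beside the varied group, the charge on C9 at the transition state of the bromo member, -0.17 e, is more negative than that at the transition state of the methoxy member, 0.17 e. Across the triple bond, the charge on C1 at the transition state of the methoxy member, -0.15 e, is more negative than that at the transition state of the bromo member, -0.07 e. At the dipole carbon, the charge on C7 at the transition state of the bromo member, 0.02 e, and that at the transition state of the methoxy member, 0.03 e, are about the same. That leaves the dipole oxygen, where the charge on O8 at the transition state of the bromo member, -0.30 e, is more positive than that at the transition state of the methoxy member, -0.37 e.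

Does the charge on O8 go along with the barrier here?

In this pair the lower barrier in electronic energy above the separated molecules at ωB97M-V/def2-TZVP//B3LYP-D3(BJ)/def2-SVP in the gas phase goes with the more negative charge on O8 at the transition state.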